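`C/[N+:1]([CH2-:6])=[CH:9]/c1ccccc1.FC[C:3]#[CH:8]`

Two bonds have to be made in this reaction, C9-C3 and C6-C8, and you can read both off the labels: `C/[N+:1]([CH2-:6])=[CH:9]/c1ccccc1.FC[C:3]#[CH:8]>>C[N:1]1[CH2:6][CH:8]=[C:3](CF)[C@@H:9]1c1ccccc1`. The step drawn here, read from left to right, is a 1,3-dipolar cycloaddition of an azomethine ylide to an alkyne.

What can you see from the drawing alone? Start on the left. In the azomethine ylide, N1 carries a methyl group and a formal positive charge. C6 is a methylene end with a formal negative charge. C9 holds the phenyl ring and a hydrogen, and it is double-bonded to N1. Now look at the alkyne. C3 carries the fluoromethyl group, C8 carries a hydrogen, and C3-C8 is a triple bond.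

Join C6 to C8 and C9 to C3, and a ring closes. How many atoms does it hold? Count them in the drawn product: N1, C6, C8, C3 and C9, five in all. The ylide brings three of them and the alkyne brings two. In that ring C9-N1 drops to a single bond, and C3-C8 is drawn as a double bond. The product is drawn with no formal charges, N1 keeps its methyl group, and C3 keeps the fluoromethyl group. C9 keeps its phenyl ring and is drawn with a defined configuration.

So much for the drawing, and now you need the calculation. As we walk the path, note the setting, unless another is named: electronic energy, B3LYP-D3(BJ)/def2-SVP, the gas phase, with a barrier measured from the complex of the two partners. Throughout, by bond order is meant the Wiberg bond order in the IAO basis, by charge the IAO charge.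

Let us set off from the ylide and the alkyne. Where does the transition state lie? The transition state is reached at 23% of the stretch of the path in which the bonds change. Watch C9-C3 and C6-C8 here: the point at 23% of the stretch of the path in which the bonds change has an electronic energy at B3LYP-D3(BJ)/def2-SVP in the gas phase of 3.9 kcal/mol above the complex of the two partners, with 2.65 Å for C9-C3 (bond order 0.16), 2.34 Å for C6-C8 (0.26).

How high is the barrier? The calculation gives a barrier of 3.9 kcal/mol above the complex of the two partners, in electronic energy at B3LYP-D3(BJ)/def2-SVP in the gas phase. Next to it stands a barrier of 5.0 kcal/mol above the complex of the two partners, in electronic energy at ωB97M-V/def2-TZVP//B3LYP-D3(BJ)/def2-SVP in the gas phase.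

And how far have the bond changes come at that saddle point? Judged by how far the bond changes have come at the transition state, 19% on average (under 40% early, over 60% late), the transition state is early; the per cent of the stretch says where it lies on the way, which is another measure. As for the shape of the path, along the path the bonds change in one stage.

Now go to the other side of the stretch and read C9-C3 and C6-C8 again: the point at 97% of the stretch of the path in which the bonds change has an electronic energy at B3LYP-D3(BJ)/def2-SVP in the gas phase of 56.0 kcal/mol below the complex of the two partners, with 1.67 Å for C9-C3 (bond order 0.90), 1.54 Å for C6-C8 (0.99). The point at 97% of that stretch is not the path's end: its energy stands 21.7 kcal/mol above the minimum at the product end of the path. The step as a whole carries a reaction energy of -77.7 kcal/mol between the minima at the two ends of the path, in electronic energy at B3LYP-D3(BJ)/def2-SVP in the gas phase.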